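How high is the barrier in `C[N:6]=[N+:1]=[N-:9].O=[N+]([O-])c1cccc(C[C:2]#[CH:4])c1>>C[n:6]1[n:1][n:9][cH:4][c:2]1Cc1cccc([N+](=O)[O-])c1`, and how far along is its transition state?

On seeing the structures, the forecaster reasoned that the nitro group would be too remote to do more than weakly perturb the triple bond through the saturated methylene. The forecaster thought that the alkyne would behave like a simple terminal alkyne carrying an alkyl group. Before we follow that reasoning further, let us read the drawing slowly and name what is in it.

The step drawn here, read from left to right, is a 1,3-dipolar cycloaddition of an azide to an alkyne. Partner A is `C[N:6]=[N+:1]=[N-:9]`, which bears N1, N6 and N9, and partner B is `[CH:4]#[C:2]Cc1cccc([N+](=O)[O-])c1`, which bears C2 and C4. In partner A the chain of three nitrogens runs N6, N1, N9: N6 carries the methyl group, N1 stands in the middle and N9 is the free end. In partner B, C4 is the terminal carbon with its hydrogen. C2 is the internal carbon of the triple bond, and a methylene carbon links it to the ring that bears the nitro group. Two bonds form, N6-C2 and N9-C4, and the product holds a ring of five atoms: N6, N1, N9, C4 and C2. In that ring N6 still carries the methyl group, C2 still carries the methylene link and C4 still carries its hydrogen.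

Now back to the forecast, which started from these same atoms. The forecaster reasoned that the azide would have to bend and the alkyne would have to distort before the orbital interactions paid anything back. It expected the price of bringing two molecules together to add a good share to the free energy barrier. The forecaster also thought that N6 approaching the internal carbon would make this orientation slightly more demanding. From these costs it guessed a figure for the barrier.

Next came the two forming bonds. The forecaster reasoned that the methyl group on N6 and the benzyl group on C2 would press against each other, so N6-C2 should be the longer of the pair at the transition state. The forecaster mistook N9 for the more nucleophilic end of the azide, which is really the substituted nitrogen N6, and thought that C4 would be open to approach, so on that reasoning N9-C4 should be the shorter. Last came the place of the saddle point on the path. The forecaster concluded that the transition state should be early, because both forming distances should stay long and the step should be clearly exothermic.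

With those expectations written down, we can go through the calculation one item at a time, beginning with the geometry. The optimised saddle point has N6-C2 measuring 2.23 Å at the transition state. The forecast of 2.33 Å for N6-C2 is 0.10 Å longer than the calculated value and counts as a hit. Its partner in the ring closure comes out with N9-C4 measuring 2.11 Å. The forecast of 2.20 Å for N9-C4 is 0.09 Å longer than the calculated value and counts as a hit.

Now for the energies. Energies are given in free energy (low modes after Grimme, 1 atm) at B3LYP-D3(BJ)/def2-TZVP//B3LYP-D3(BJ)/def2-SVP in the gas phase and a barrier is counted from the separated molecules, unless something else is named. The orbitals of the separate molecules come in here as well. Partner A has the HOMO of partner A at -7.0 eV at B3LYP-D3(BJ)/def2-SVP and the LUMO of partner A at -0.8 eV at B3LYP-D3(BJ)/def2-SVP. Partner B has the HOMO of partner B at -7.5 eV at B3LYP-D3(BJ)/def2-SVP and the LUMO of partner B at -2.5 eV at B3LYP-D3(BJ)/def2-SVP. The gap from the HOMO of partner A to the LUMO of partner B at B3LYP-D3(BJ)/def2-SVP, 4.5 eV, is smaller than the gap from the HOMO of partner B to the LUMO of partner A at B3LYP-D3(BJ)/def2-SVP, 6.7 eV.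

So how high is the climb? One set of structures, the saddle point and the minima on both sides as optimised at B3LYP-D3(BJ)/def2-SVP, gives a barrier in free energy (low modes after Grimme, 1 atm) above the separated molecules in the gas phase of 26.1 kcal/mol at B3LYP-D3(BJ)/def2-SVP, 32.6 kcal/mol at B3LYP/6-31G(d), 25.0 kcal/mol at B3LYP-D3(BJ)/6-31G(d), 25.9 kcal/mol at PBE0-D3(BJ)/def2-SVP and 30.2 kcal/mol at B3LYP-D3(BJ)/def2-TZVP. The blind forecast of 27.0 kcal/mol for the barrier in free energy (low modes after Grimme, 1 atm) above the separated molecules at B3LYP-D3(BJ)/def2-TZVP//B3LYP-D3(BJ)/def2-SVP in the gas phase lies 3.2 kcal/mol under the calculated value. For the step as a whole, the calculation arrives at a -49.1 kcal/mol reaction energy in free energy (low modes after Grimme, 1 atm) between the separate, relaxed molecules of the two sides at B3LYP-D3(BJ)/def2-TZVP//B3LYP-D3(BJ)/def2-SVP in the gas phase.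

That leaves the look of the saddle point, the second half of your question. Bond orders are Wiberg bond orders in the IAO basis and charges are IAO charges, at B3LYP-D3(BJ)/def2-SVP. How far have the forming bonds come? Their destination is N6-C2 measuring 1.36 Å at the product end of the path and N9-C4 measuring 1.36 Å. At the saddle point the calculation shows an N6-C2 bond order of 0.26 at the transition state and an N9-C4 bond order of 0.33. The bonds already present in the reactants carry an N6-N1 bond order of 1.47, an N1-N9 bond order of 2.08 and a C2-C4 bond order of 2.52. N6-C2 stands at 21% of its change in bond order, and N9-C4 stands at 24% of its change in bond order. On average the two forming bonds stand at 23% of their change in bond order. The pair shows a synchronicity of 0.91 at the transition state, and N9-C4 and N6-C2 are about equally far along at the transition state. Along the path the bonds change in one stage. The blind forecast that the transition state would be early holds: the saddle point is early.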